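`Fc1c(F)c(F)c([C:1]([CH:3]=[C:7]=[O:9])=[O:6])c(F)c1F.CO[C:2]#[CH:4]`

Start with the bonds, and look for O6-C2 and C7-C4 in the reaction as drawn: `Fc1c(F)c(F)c([C:1]([CH:3]=[C:7]=[O:9])=[O:6])c(F)c1F.CO[C:2]#[CH:4]>>CO[c:2]1[o:6][c:1](-c2c(F)c(F)c(F)c(F)c2F)[cH:3][c:7](=[O:9])[cH:4]1`. As drawn, from left to right, this step is a [4+2] cycloaddition of an alpha-oxoketene with an alkyne to a 4H-pyran-4-one.

What do you have on the left? Two molecules. The oxoketene is a ketone and a ketene joined through C3: O6 is the ketone oxygen on C1, and O9 is the ketene oxygen on C7. Its partner is methoxyacetylene, with C2-C4 as its triple bond. And on the right? One molecule, whose six-membered ring holds a single oxygen atom and carries a ring ketone.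

Which bonds are new on the product side? Two bonds form: O6-C2 joins the ketone oxygen to one alkyne carbon, and C7-C4 joins the ketene carbon to the other. What is gone, then? No bond breaks outright, and the change lies in the drawn orders of the bonds between. O6-C1 drops to a single bond. C3-C7 drops to a single bond as well. C1-C3 rises to a double bond. C2-C4, drawn triple on the left, is drawn double on the right.

What sits at these atoms? C2 bears the methoxy group and C4 a hydrogen atom. C1 bears the pentafluorophenyl group, a benzene ring with fluorine on all five of its free positions, and C3 bears a hydrogen atom.

Throughout this class two molecules become one; a reaction energy here is the product side's energy less the reactant side's, taken between the separate, relaxed molecules of the two sides; energies, geometries and harmonic frequencies alike come from B3LYP-D3(BJ)/def2-SVP, gas phase; each species counts as an ideal gas at 1 atm, 298.15 K. The correction of this step is +19.8 kcal/mol: its reaction energy is -75.9 kcal/mol in electronic energy and -56.1 kcal/mol in free energy. +15.8 kcal/mol is the entropy term by itself: two freely moving molecules have become one, which trades translation and rotation for vibration; the remaining +4.0 kcal/mol of the correction comes from zero-point energy and thermal enthalpy. For the 22,021 computed steps of whatever class in which two molecules become one, the largest with 28 non-hydrogen atoms, the corrections have their median at +18.1 kcal/mol; +16.1 kcal/mol to +19.7 kcal/mol holds four in five; for a similar step of a class not counted here: add 18.1 kcal/mol to its electronic reaction energy; margin 2.0 kcal/mol. That margin comes from the classes counted, most of them cycloadditions, and does not hold for every class: many steps that join two molecules add only about 15 kcal/mol. Counting this class alone, 277 steps give a median correction of +18.8 kcal/mol, four in five between +17.5 kcal/mol and +20.1 kcal/mol; this step's own correction lies inside that range. Knowing the class sharpens the estimate: add 18.8 kcal/mol to the electronic reaction energy of a further step to reach the one in free energy, margin 1.3 kcal/mol, that range's farthest reach from its median; what the margin covers is the correction's spread, not the error of a reaction energy. For this step the coarser estimate is -57.8 kcal/mol, the computed value -56.1 kcal/mol: 1.7 kcal/mol away, inside the coarser rule's margin of 2.0 kcal/mol. With the class known, -75.9 kcal/mol plus 18.8 kcal/mol comes to -57.1 kcal/mol, which leaves 1.0 kcal/mol to the computed -56.1 kcal/mol, inside the class's margin of 1.3 kcal/mol; here the class's rule comes nearer.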